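Look with me at which groups sit on the reacting atoms in `CO[C@@H:8]1[CH:1]=[C:5](C(F)(F)F)[O:9]1>>CO/[CH:8]=[CH:1]/[C:5](C(F)(F)F)=[O:9]`. As drawn, from left to right, this step is a four-electron ring opening of a 2H-oxete. What sits at C8? You find a methoxy group and one hydrogen, and C8 is the one stereocentre of the reactant as drawn. What sits at C5? The trifluoromethyl group, and C5 is joined by the ring double bond to C1, which bears one hydrogen. Now name the molecule on the left: it is a ring of four atoms, three carbons and one oxygen. Where is the oxygen? O9 stands between C8 and C5, bonded to each of them by a single bond. Which bond is gone on the product side? O9-C8 breaks, and the ring opens. What is new there? C1-C8 rises to a double bond, and C5-C1 drops to a single bond. O9-C5 rises to a double bond, so O9 becomes a carbonyl oxygen. And the molecule on the right? You are looking at an open chain, a trifluoromethyl ketone in which the carbonyl carbon C5 is joined through C1 to the methoxy-bearing C8. Its C1-C8 double bond is drawn E, and the stereocentre at C8 is gone. Both levels are run on one set of geometries, from B3LYP-D3(BJ)/def2-SVP; reaction energies are differences between the reactant and the product, each at its lowest located minimum; electronic energies in the gas phase are used throughout. This step's reaction energy reads -32.5 kcal/mol at B3LYP-D3(BJ)/def2-SVP and -27.5 kcal/mol at ωB97M-V/def2-TZVP: a shift of +5.0 kcal/mol. Within the class, over 319 counted steps, shifts run from +2.6 kcal/mol to +5.8 kcal/mol in eight cases of ten, with a median of +4.3 kcal/mol; this step is among those counted and lies inside that span. Given a further step of the class, the estimate of the reaction energy at ωB97M-V/def2-TZVP is the value at B3LYP-D3(BJ)/def2-SVP plus 4.3 kcal/mol, give or take 1.7 kcal/mol, that span's farthest reach from its median; the margin tells how well the one level can stand in for the other in this class, not how accurate either is. Applied to this step, the rule turns -32.5 kcal/mol into -28.2 kcal/mol (plus 4.3 kcal/mol), where ωB97M-V/def2-TZVP gives -27.5 kcal/mol; 0.7 kcal/mol apart, inside the margin.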